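Reacting atoms first. In `C=[CH:9]C`, which is propene, the reacting carbon C9 is the middle carbon: it carries a methyl group, a double bond to the methylene end, and H9. In `[H]/N=[CH:4]\[N:6](N)N` the reacting carbon C4 carries one hydrogen, a double bond to the imine nitrogen, and N6. N6 carries two amino groups, so three of the four nitrogens in this molecule stand in a row with N6 in the middle. Both molecules are neutral as drawn. The whole reaction, with labels: `C=[CH:9]C.[H]/N=[CH:4]\[N:6](N)N>>[H]/N=[CH:4]\[C:9](=C)C.N[NH:6]N`. In this step a carbon-carbon bond forms, a hydrogen-nitrogen bond forms, a carbon-hydrogen bond breaks and a carbon-nitrogen bond breaks; the steps of its class, steps that start from two molecules, taken from a public data set and computed anew, all share this pattern of bonds between the same elements. For the class it counts which bonds change and which of them share an atom, nothing else in the molecules; no member has more than 10 non-hydrogen atoms. Now the same change in labels. C9-H9 breaks and N6-C4 breaks, so each molecule gives up one bond at its reacting carbon. C9-C4 forms between the two reacting carbons, and H9-N6 forms between the hydrogen from propene and the middle nitrogen of the row. At the saddle point the reacting atoms form a ring of four atoms, running C9, H9, N6, C4 and back to C9. New in `[H]/N=[CH:4]\[C:9](=C)C` is the bond that joins the imine carbon C4 directly to the alkene carbon C9. New in `N[NH:6]N` is the former H9 on N6, which now bears that hydrogen beside its two amino groups. B3LYP-D3(BJ)/def2-SVP for energies, geometries and harmonic frequencies alike, ideal gases at 298.15 K and 1 atm each; in this class two molecules meet at the saddle point, and barriers count from the separated molecules. A Gibbs free energy of activation adds to the electronic barrier the changes in zero-point energy, thermal enthalpy and, times minus the temperature, entropy. This step's barrier goes from 75.6 kcal/mol in electronic energy to 84.8 kcal/mol in free energy: by +9.2 kcal/mol. +11.4 kcal/mol is the entropy term by itself: where two molecules moved and turned freely, one unit does so at the saddle point, and the rest has become vibration. 130 steps counted for the class: a median correction of +9.7 kcal/mol, four in five between +8.3 kcal/mol and +11.2 kcal/mol; this step's correction lies inside that range. For a further step of the class: its electronic barrier plus 9.7 kcal/mol, margin 1.5 kcal/mol: enough in at least four of five counted steps. This step's own sum, 85.3 kcal/mol, misses the computed 84.8 kcal/mol by 0.5 kcal/mol: inside the margin.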